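`[Cl:2][C:5][Cl:1].CC(C)(c1cccc(C(F)(F)F)c1)[C:3]#[CH:9]>>CC(C)(c1cccc(C(F)(F)F)c1)[C:3]1=[CH:9][C:5]1([Cl:2])[Cl:1]`

`[Cl:2][C:5][Cl:1].COC(=O)OC(C)(C)[C:3]#[CH:9]>>COC(=O)OC(C)(C)[C:3]1=[CH:9][C:5]1([Cl:2])[Cl:1]`

Taken from left to right as drawn, each of the two reactions is an addition of a singlet carbene to an alkyne (a cyclopropene forms).

The 3-(trifluoromethyl)phenyl member and the methoxycarbonyloxy member have the same carbene partner and the same reacting atoms. On the left-hand side of each reaction stand two separate molecules: the carbene, whose carbon C5 is bonded to Cl1 and Cl2, and an alkyne, whose triple bond joins C3 to C9. C9 is the terminal alkyne carbon and carries one hydrogen. C3 is bonded to a carbon that bears two methyl groups. The right-hand side of each reaction is one molecule, with a three-membered ring of C3, C9 and C5. Two bonds stand there that the left-hand side lacks: C5-C9 and C5-C3. The triple bond C9-C3 of the left-hand side is a double bond in the ring. As drawn, no bond between these atoms is gone. The changed group is the remaining substituent on the carbon with the two methyl groups. In the 3-(trifluoromethyl)phenyl member it is a 3-(trifluoromethyl)phenyl group, attached through a ring carbon. In the methoxycarbonyloxy member it is a methoxycarbonyloxy group, attached through an oxygen atom. On both sides of each reaction, that carbon stands between the group and C3, so the group sits further off from the atoms whose bonds change.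

The four numbers rest on the structures optimised in the gas phase; lower means further towards the negative; at 1.0 kcal/mol or less apart, two reaction energies are too close to call; either member's reaction energy is a difference between the separate, relaxed molecules of the two sides: right-hand side less left-hand side; the level B3LYP-D3(BJ)/def2-SVP and electronic energy are common to the four reaction energies. The 3-(trifluoromethyl)phenyl member has a reaction energy of -74.1 kcal/mol in the gas phase, the methoxycarbonyloxy member one of -75.6 kcal/mol; the difference comes to 1.5 kcal/mol, and the lower value belongs to the methoxycarbonyloxy member. Taken in a conductor-like polarizable continuum model of toluene, the reaction energy is -74.1 kcal/mol in the 3-(trifluoromethyl)phenyl member's case and -74.9 kcal/mol in the methoxycarbonyloxy member's; neither is named as the lower, since 0.8 kcal/mol is too close to call. On paper, the methoxycarbonyloxy member's reaction forwards and the 3-(trifluoromethyl)phenyl member's backwards add up to an exchange, whose energy is the methoxycarbonyloxy member's reaction energy less the 3-(trifluoromethyl)phenyl member's. As the medium changes, the 3-(trifluoromethyl)phenyl member's reaction energy shifts by 0.0 kcal/mol, the methoxycarbonyloxy member's by +0.7 kcal/mol; the difference between the two changes by 0.7 kcal/mol, from -1.5 kcal/mol to -0.8 kcal/mol. For 249 counted pairs from 147 reactions of the class, signs aside, the median is 0.3 kcal/mol for a reaction energy's shift and 0.2 kcal/mol for a difference's change, and 0.4 kcal/mol bounds the change in eight pairs out of ten; a lower member can be named in the gas phase in 101 pairs: in the conductor-like model of toluene the same member is lower in 82, the other in none, and the call is too close in 19; this pair was itself counted for the class. In the case of one more pair from this class, take the difference as it stands in the gas phase and use that value in the conductor-like model of toluene: eight pairs out of ten stay within 0.4 kcal/mol; the lower member stays the lower in 82 of 101 pairs that can be ranked; one reaction energy alone shifts by 0.3 kcal/mol in the median, more than the 0.2 kcal/mol of a difference but short of double; agreement between the two settings is counted; the accuracy of the continuum model is a separate matter. The rule, applied to this pair, misses by 0.7 kcal/mol, outside the 0.4 kcal/mol allowed; the ranking that can be given in the gas phase, with the methoxycarbonyloxy member lower, is too close to call in the conductor-like model of toluene.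

How often such an estimate holds was counted on some computed cases of the class; for further cases it may hold less often.

With the geometries unchanged, a better level, ωB97M-V/def2-TZVP, gives gas-phase reaction energies of -68.0 kcal/mol for the 3-(trifluoromethyl)phenyl member and -69.2 kcal/mol for the methoxycarbonyloxy member.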